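`COC(=O)Oc1ccccc1-[c:3]1[n:6][n:1][n:7](C)[n:5]1`

A: C3 carries an aryl ring, and that ring has a methyl carbonate group on the carbon next to the one bonded to C3. N7 carries a methyl group. N1, N5 and N6 carry no substituent.

B: How are the five ring atoms joined?

A: C3 is bonded to N6 and N5, N6 to N1, N1 to N7, and N7 to N5, so N5 stands between C3 and N7. Here is the step, drawn with its labels: `COC(=O)Oc1ccccc1-[c:3]1[n:6][n:1][n:7](C)[n:5]1>>COC(=O)Oc1ccccc1[C:3]#[N+:5][N-:7]C.[N:6]#[N:1]`

As drawn, from left to right, this step is a loss of dinitrogen from a 2,5-disubstituted tetrazole to a nitrile imine.

B: Which bonds break?

A: C3-N6 and N7-N1 break. N6 and N1 leave as dinitrogen, while C3, N5 and N7 stay with the aryl ring and the methyl group. No bond of the carbonate group breaks as drawn.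

B: What should the structures alone lead one to expect?

A: The forecaster reasoned that the barrier would have to pay for opening a stable ring and for breaking two bonds. The forecaster mistakenly judged C3-N6 the weaker ring bond since the aryl group on C3 could stabilise carbocation-like character there, though the nitrogen-nitrogen bond N7-N1 is the weaker of the two. It expected C3-N6 to stretch first and N7-N1 to follow. The forecaster concluded that the transition state should lie late because the step should be strongly endothermic in electronic energy. It pictured one continuous stage under a single transition state.

B: On what terms do we read the path?

A: Barriers are counted from the minimum at the reactant end of the path; unless something else is named they are given in electronic energy, in the gas phase, at B3LYP-D3(BJ)/def2-SVP. By bond order is meant the Wiberg bond order in the IAO basis, by charge the IAO charge.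

B: Where do C3-N6 and N7-N1 stand on the computed path?

A: In the calculation, 1% into the stretch of the path in which the bonds change, the electronic energy at B3LYP-D3(BJ)/def2-SVP in the gas phase stands at 9.0 kcal/mol above the minimum at the reactant end of the path; C3-N6 is 1.37 Å long (bond order 1.28), N7-N1 is 1.43 Å long (1.19).

B: Where does the transition state lie?

A: The transition state lies at 56% of the stretch of the path in which the bonds change. The blind forecast that the transition state would be late holds: judged by how far the bond changes have come at the transition state, 68% on average (under 40% early, over 60% late), the transition state is late; the per cent of the stretch says where it lies on the way, which is another measure.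

B: How high does it stand?

A: The calculation gives a barrier of 50.8 kcal/mol in electronic energy above the minimum at the reactant end of the path at ωB97M-V/def2-TZVP//B3LYP-D3(BJ)/def2-SVP in the gas phase. The path's own profile shows a barrier of 42.3 kcal/mol in electronic energy above the minimum at the reactant end of the path at B3LYP-D3(BJ)/def2-SVP in the gas phase. The blind forecast of 40.0 kcal/mol for the barrier in electronic energy above the minimum at the reactant end of the path at B3LYP-D3(BJ)/def2-SVP in the gas phase was 2.3 kcal/mol too low.

B: Do C3-N6 and N7-N1 change together or one after the other?

A: C3-N6 is half changed at 50% of the stretch of the path in which the bonds change, and N7-N1 is half changed at 30% of that stretch. The blind forecast that C3-N6 would change before N7-N1 along the path has the numbers leaning against it: they put N7-N1 ahead, though not by enough on every measure for a firm call.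

B: And the shape of the whole path?

A: The forecast that the path would run in one stage holds: the path has a single stage.

B: What of C3-N6 and N7-N1 past the transition state?

A: On the computed path, 98% into the stretch of the path in which the bonds change, the electronic energy at B3LYP-D3(BJ)/def2-SVP in the gas phase stands at 29.6 kcal/mol above the minimum at the reactant end of the path; C3-N6 is 2.38 Å long (bond order 0.09), N7-N1 is 2.55 Å long (0.08). The point at 98% of that stretch is not the path's end: its energy stands 8.3 kcal/mol above the minimum at the product end of the path. The step carries a 21.3 kcal/mol reaction energy in electronic energy between the minima at the two ends of the path at B3LYP-D3(BJ)/def2-SVP in the gas phase.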